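`C/[CH:6]=[C:9](\C)N[NH:5][CH:1]=O`

Which bonds have to be made and broken among C1, N5, C6 and C9 in `C/[CH:6]=[C:9](\C)N[NH:5][CH:1]=O>>C[CH:6]([CH:1]=O)[C:9]1(C)N[NH:5]1`?

This step is classed by the bonds that change in it: a carbon-carbon bond forms, a carbon-nitrogen bond forms, a carbon-nitrogen bond breaks and a carbon-carbon double bond becomes a single bond; the other members are steps that start from one molecule, taken from two public data sets and computed anew, that share this pattern. For the class it counts which bonds change and which of them share an atom, nothing else in the molecule; no member has more than 10 non-hydrogen atoms.

Two bonds have to be made: C1-C6 forms and N5-C9 forms. N5-C1 breaks, and C9-C6 drops to a single bond.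

What is the reactant? It is a neutral open chain. A carbon-carbon double bond joins C6 and C9, and two nitrogens bonded to each other link C9 to a formyl group. C6 bears a methyl group and a hydrogen. C9 bears a methyl group and the unlabelled nitrogen, which carries a hydrogen and is bonded to N5. N5 carries a hydrogen and the formyl carbon C1, and C1 bears a hydrogen and a doubly bonded oxygen.

What is new in the product? A three-membered ring of C9, N5 and the unlabelled nitrogen, a diaziridine, now stands at C9. C9 bears both ring nitrogens, a methyl group and C6. C6 bears the formyl group, a methyl group and a hydrogen. N5 bears a hydrogen and its two ring bonds.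

Barriers from the minimum at the reactant end of the path, in electronic energy, in the gas phase, on geometries optimised at B3LYP-D3(BJ)/def2-SVP.

This step's barrier reads 68.4 kcal/mol at M06-2X/def2-TZVP and 67.0 kcal/mol at ωB97M-V/def2-TZVP, a move by -1.4 kcal/mol. The class's own record, 182 steps computed alike: a median move of -1.1 kcal/mol, eight of ten from -2.2 kcal/mol to -0.2 kcal/mol: this step lies inside that span. For a next step of this class computed alike, add the class's median to its barrier at M06-2X/def2-TZVP and allow 1.1 kcal/mol either way for the barrier at ωB97M-V/def2-TZVP: the sum lay that near in eight of ten or more of the steps counted. With nothing added this step's barriers at M06-2X/def2-TZVP and at ωB97M-V/def2-TZVP lie 1.4 kcal/mol apart; adding the median gives 67.3 kcal/mol and leaves 0.3 kcal/mol: within the allowance. The 182 steps counted include this step.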